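As drawn in `CO[C:8](=[O:3])[N-:6][N+:5]#[C:7]C[Si](C)(C)C>>CO[c:8]1[o:3][c:7](C[Si](C)(C)C)[n:5][n:6]1`, C7 carries a methylene group that bears a trimethylsilyl group, and C8 carries a methoxy group. The reactant is an open chain. C7 is triple-bonded to N5, which has a formal positive charge. N5 is bonded to N6, which has a formal negative charge. N6 is bonded to C8, the carbon of an ester group, and O3 is the carbonyl oxygen on C8. The reacting atoms lie along this one chain, with O3 at one end and C7 at the other. The new bond C7-O3 forms when the carbonyl oxygen O3 closes onto C7, and no bond breaks in the drawing. In the same step, C8-O3 drops from a double bond to a single bond, N6-C8 rises to a double bond, and C7-N5 drops from a triple bond to a double bond in a drawing with alternating bonds. The product carries no formal charges and contains a new five-membered ring of two carbons, two nitrogens and one oxygen. O3 now bridges C7 and C8.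

We have computed 31 reactions of this reaction's class ourselves and counted them into a card (the numbers of one class's reactions, counted together); as drawn, each of them is a ring closure of an N-acyl nitrile imine to a 1,3,4-oxadiazole; without exception they start from a nitrile imine with a methoxycarbonyl group on the end nitrogen and a carbon group on the nitrile carbon. The level is ωB97M-V/def2-TZVP//B3LYP-D3(BJ)/def2-SVP in the gas phase, the energies are electronic, and a barrier counts from the minimum at the reactant end of the path. Half of the card's barriers lie under 7.0 kcal/mol, half over it; the middle eight tenths reach from 6.4 kcal/mol to 7.9 kcal/mol. As an estimate for a member left out, the median of the others has a mean absolute error of 0.6 kcal/mol; for 90% of the members it lies within two kcal/mol. The other members' median gives this reaction 7.0 kcal/mol. Calculated, this reaction's barrier is 6.8 kcal/mol. This barrier lies inside the span in which eight of ten of the card's barriers lie. By 0.2 kcal/mol the estimate is too high: a miss smaller than the card's mean error, 0.6 kcal/mol. At the saddle point, C7-O3: between 2.17 Å and 2.24 Å in eight of ten of the card's reactions, 2.23 Å by the card's estimate, 2.15 Å in the calculation.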